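Exam question: how high is the barrier of the step below at each level of theory, and what shift separates each level from the level of the geometry?

The ring of reacting atoms at the saddle point of `C[CH:9]=[N+:5]=[N-:3].CO[C:1](C)=[CH2:4]>>CO[C@@:1]1(C)[N:3]=[N:5][C@H:9](C)[CH2:4]1` has five members: C9, N5, N3, C1 and C4. In the diazo compound `C[CH:9]=[N+:5]=[N-:3]`, C9 carries a methyl group and a hydrogen and is joined to N5, and N3 stands at the end of the chain. In the alkene `CO[C:1](C)=[CH2:4]`, C1 carries a methoxy group and a methyl group, and C4 is the methylene end. Two bonds form, C9-C4 and N3-C1, and the product `CO[C@@:1]1(C)[N:3]=[N:5][C@H:9](C)[CH2:4]1` is a ring of five atoms with a nitrogen-nitrogen double bond. C4-C1 drops to a single bond in the same step, and so does C9-N5. The step drawn here, read from left to right, is a 1,3-dipolar cycloaddition of a diazo compound to an alkene.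

What does the level of the geometry give for the barrier and the reaction energy? What does each of the other levels give, and how large is each shift?

The saddle point and the minima on both sides were optimised at B3LYP-D3(BJ)/def2-SVP, and each other level is a single point on those geometries. Unless something else is named, an energy here is an electronic energy at B3LYP-D3(BJ)/def2-SVP in the gas phase and a barrier is counted from the separated molecules. The calculation gives a barrier that comes to 16.7 kcal/mol above the separated molecules, in electronic energy at B3LYP-D3(BJ)/def2-SVP in the gas phase. Beside it stands a reaction energy of -31.5 kcal/mol between the separate, relaxed molecules of the two sides, in electronic energy at B3LYP-D3(BJ)/def2-SVP in the gas phase. This barrier is the reference for each shift below.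

The first of the other levels to take is B3LYP/6-31G(d), whose name opens like that of the geometry's level. This single point yields a barrier that comes to 22.0 kcal/mol above the separated molecules, in electronic energy at B3LYP/6-31G(d)//B3LYP-D3(BJ)/def2-SVP in the gas phase. The step then carries a reaction energy of -29.1 kcal/mol between the separate, relaxed molecules of the two sides, in electronic energy at B3LYP/6-31G(d)//B3LYP-D3(BJ)/def2-SVP in the gas phase. From B3LYP-D3(BJ)/def2-SVP to B3LYP/6-31G(d)//B3LYP-D3(BJ)/def2-SVP the barrier, counted from the separated molecules, rises by 5.3 kcal/mol; both barriers are in electronic energy in the gas phase.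

Then come the two levels that share one functional and differ in basis set, beginning with ωB97X-D/def2-SVP, whose basis set is that of the geometry's level. This single point brings a barrier that comes to 20.2 kcal/mol above the separated molecules, in electronic energy at ωB97X-D/def2-SVP//B3LYP-D3(BJ)/def2-SVP in the gas phase. Next to it stands a reaction energy of -38.4 kcal/mol between the separate, relaxed molecules of the two sides, in electronic energy at ωB97X-D/def2-SVP//B3LYP-D3(BJ)/def2-SVP in the gas phase. From B3LYP-D3(BJ)/def2-SVP to ωB97X-D/def2-SVP//B3LYP-D3(BJ)/def2-SVP the barrier, counted from the separated molecules, rises by 3.5 kcal/mol; both barriers are in electronic energy in the gas phase.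

Its partner with the other basis set has a barrier that comes to 20.4 kcal/mol above the separated molecules, in electronic energy at ωB97X-D/6-311+G(d,p)//B3LYP-D3(BJ)/def2-SVP in the gas phase. For the whole step the calculation gives a reaction energy of -37.9 kcal/mol between the separate, relaxed molecules of the two sides, in electronic energy at ωB97X-D/6-311+G(d,p)//B3LYP-D3(BJ)/def2-SVP in the gas phase. From B3LYP-D3(BJ)/def2-SVP to ωB97X-D/6-311+G(d,p)//B3LYP-D3(BJ)/def2-SVP the barrier, counted from the separated molecules, rises by 3.7 kcal/mol; both barriers are in electronic energy in the gas phase.

The remaining level, with a functional and a basis set of its own, has a barrier that comes to 22.4 kcal/mol above the separated molecules, in electronic energy at M06-2X/def2-TZVP//B3LYP-D3(BJ)/def2-SVP in the gas phase. The step there carries a reaction energy of -34.0 kcal/mol between the separate, relaxed molecules of the two sides, in electronic energy at M06-2X/def2-TZVP//B3LYP-D3(BJ)/def2-SVP in the gas phase. From B3LYP-D3(BJ)/def2-SVP to M06-2X/def2-TZVP//B3LYP-D3(BJ)/def2-SVP the barrier, counted from the separated molecules, rises by 5.7 kcal/mol; both barriers are in electronic energy in the gas phase.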